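`C[Si](C)(C)[C@H:9]([O:6][CH:7]=[CH2:8])[CH:4]=[CH2:1]`

Two bonds carry this step: C8-C1 forms between the two terminal methylene carbons, and O6-C9 breaks at the carbon that bears the trimethylsilyl group. The starting material `C[Si](C)(C)[C@H:9]([O:6][CH:7]=[CH2:8])[CH:4]=[CH2:1]` is an ether in which O6 joins a vinyl group, C7 and C8, to C9, and C9 holds a second vinyl group, C4 and C1. In the product `C[Si](C)(C)/[CH:9]=[CH:4]\[CH2:1][CH2:8][CH:7]=[O:6]` the drawn double bonds have moved. C7-O6 rises to a double bond, giving an aldehyde, and C9-C4 rises to a double bond next to silicon. C8-C7 drops to a single bond, and C4-C1 drops to a single bond. Six atoms take part, and at the saddle point they form a ring of six atoms in a chair shape.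

The saddle point and the minima on both sides were optimised at B3LYP-D3(BJ)/def2-SVP in the gas phase; every other level discussed is a single point on those geometries. Three questions are then open. How high is the barrier at the level of the geometries? How does the number respond when the basis set is changed? What happens on going to the second pair of levels? A convention comes before any answer: unless something else is named, an energy here is an electronic energy at B3LYP-D3(BJ)/def2-SVP in the gas phase, and a barrier is counted from the reactant at its lowest located minimum.

The shifts are taken up one level at a time. With the triple-zeta basis, set against B3LYP-D3(BJ)/def2-SVP, B3LYP-D3(BJ)/def2-TZVP//B3LYP-D3(BJ)/def2-SVP moves the barrier, counted from the reactant at its lowest located minimum, by 1.0 kcal/mol, which counts as about the same, both in electronic energy in the gas phase. Next in the series, set against B3LYP-D3(BJ)/def2-SVP, M06-2X/def2-SVP//B3LYP-D3(BJ)/def2-SVP raises the barrier, counted from the reactant at its lowest located minimum, by 8.8 kcal/mol, both in electronic energy in the gas phase. For the remaining level, set against B3LYP-D3(BJ)/def2-SVP, M06-2X/def2-TZVP//B3LYP-D3(BJ)/def2-SVP raises the barrier, counted from the reactant at its lowest located minimum, by 7.5 kcal/mol, both in electronic energy in the gas phase.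

What is shown by these shifts concerns this one saddle point and these four levels only. As for the absolute values, the calculation gives that the barrier in electronic energy above the reactant at its lowest located minimum in the gas phase, always with the saddle point and the minima on both sides as optimised at B3LYP-D3(BJ)/def2-SVP, comes to 25.8 kcal/mol at B3LYP-D3(BJ)/def2-SVP, 24.8 kcal/mol at B3LYP-D3(BJ)/def2-TZVP, 34.6 kcal/mol at M06-2X/def2-SVP and 33.2 kcal/mol at M06-2X/def2-TZVP.

The reaction energy was treated in the same way. At the level of the geometries the calculation gives a reaction energy of -17.5 kcal/mol in electronic energy between the separate, relaxed molecules of the two sides at B3LYP-D3(BJ)/def2-SVP in the gas phase. The triple-zeta single points give a reaction energy of -17.2 kcal/mol in electronic energy between the separate, relaxed molecules of the two sides at B3LYP-D3(BJ)/def2-TZVP//B3LYP-D3(BJ)/def2-SVP in the gas phase. The third level yields a reaction energy of -15.2 kcal/mol in electronic energy between the separate, relaxed molecules of the two sides at M06-2X/def2-SVP//B3LYP-D3(BJ)/def2-SVP in the gas phase. The fourth yields a reaction energy of -15.2 kcal/mol in electronic energy between the separate, relaxed molecules of the two sides at M06-2X/def2-TZVP//B3LYP-D3(BJ)/def2-SVP in the gas phase.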